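`C[C:4]1=[N+:1]([O-:3])CCC1.CO[C:7]#[C:2]C`

Let us take this one slowly and start with what sits on the reacting atoms. In the cyclic molecule, C4 carries a methyl group and a ring methylene, and it is double-bonded to N1. N1 bears the positive charge and O3, attached to it, the negative one. In the other molecule, C7 carries a methoxy group and C2 a methyl group, and these two carbons share a triple bond. We write the step on the board: `C[C:4]1=[N+:1]([O-:3])CCC1.CO[C:7]#[C:2]C>>CO[C:7]1=[C:2](C)[C@:4]2(C)CCC[N:1]2[O:3]1`. The step drawn here, read from left to right, is a 1,3-dipolar cycloaddition of a nitrone to an alkyne.

Reading the two sides, two bonds form, C4-C2 and O3-C7. C4-N1 drops to a single bond, and C2-C7 drops to a double bond. The new ring in the product holds five atoms: O3, C7, C2, C4 and N1.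

The calculation locates the saddle point and the minima on both sides at B3LYP-D3(BJ)/def2-SVP, and each other level on our board is a single point on those structures. How far does the barrier at each of those levels stand from the one at the geometry's own level? And what does each level give for the reaction energy? The setting, unless another is named: electronic energy, B3LYP-D3(BJ)/def2-SVP, the gas phase, with a barrier measured from the separated molecules.

We take the shifts one level at a time. To begin, going from B3LYP-D3(BJ)/def2-SVP to B3LYP/6-31G(d)//B3LYP-D3(BJ)/def2-SVP, in electronic energy in the gas phase, raises the barrier, counted from the separated molecules, by 9.6 kcal/mol. Next, going from B3LYP-D3(BJ)/def2-SVP to B3LYP/def2-SVP//B3LYP-D3(BJ)/def2-SVP, in electronic energy in the gas phase, raises the barrier, counted from the separated molecules, by 9.6 kcal/mol. Then, going from B3LYP-D3(BJ)/def2-SVP to B3LYP-D3(BJ)/def2-TZVP//B3LYP-D3(BJ)/def2-SVP, in electronic energy in the gas phase, raises the barrier, counted from the separated molecules, by 5.3 kcal/mol. Keeping that basis set and changing the functional, going from B3LYP-D3(BJ)/def2-SVP to ωB97M-V/def2-TZVP//B3LYP-D3(BJ)/def2-SVP, in electronic energy in the gas phase, raises the barrier, counted from the separated molecules, by 4.9 kcal/mol. That leaves one level, and going from B3LYP-D3(BJ)/def2-SVP to ωB97X-D/def2-SVP//B3LYP-D3(BJ)/def2-SVP, in electronic energy in the gas phase, raises the barrier, counted from the separated molecules, by 2.8 kcal/mol.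

What, then, are the barriers themselves? In the calculation, one set of structures, the saddle point and the minima on both sides as optimised at B3LYP-D3(BJ)/def2-SVP, gives a barrier in electronic energy above the separated molecules in the gas phase of 8.5 kcal/mol at B3LYP-D3(BJ)/def2-SVP, 18.1 kcal/mol at B3LYP/6-31G(d), 18.1 kcal/mol at B3LYP/def2-SVP, 13.8 kcal/mol at B3LYP-D3(BJ)/def2-TZVP, 13.4 kcal/mol at ωB97M-V/def2-TZVP and 11.3 kcal/mol at ωB97X-D/def2-SVP.

Now the two ends of the path, and we begin with the level of the geometry. There the step carries a reaction energy of -53.2 kcal/mol between the separate, relaxed molecules of the two sides, in electronic energy at B3LYP-D3(BJ)/def2-SVP in the gas phase. We keep the order of the levels from here on, and the board shows a reaction energy of -45.9 kcal/mol between the separate, relaxed molecules of the two sides, in electronic energy at B3LYP/6-31G(d)//B3LYP-D3(BJ)/def2-SVP in the gas phase. Beside it we write a reaction energy of -44.3 kcal/mol between the separate, relaxed molecules of the two sides, in electronic energy at B3LYP/def2-SVP//B3LYP-D3(BJ)/def2-SVP in the gas phase. Then comes a reaction energy of -45.8 kcal/mol between the separate, relaxed molecules of the two sides, in electronic energy at B3LYP-D3(BJ)/def2-TZVP//B3LYP-D3(BJ)/def2-SVP in the gas phase. Next we have a reaction energy of -56.3 kcal/mol between the separate, relaxed molecules of the two sides, in electronic energy at ωB97M-V/def2-TZVP//B3LYP-D3(BJ)/def2-SVP in the gas phase. The remaining entry on the board is a reaction energy of -58.7 kcal/mol between the separate, relaxed molecules of the two sides, in electronic energy at ωB97X-D/def2-SVP//B3LYP-D3(BJ)/def2-SVP in the gas phase.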